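Look at the step as drawn: `[CH:7]#[N+:2][CH2-:1].CS(=O)(=O)[C:4](C)=[CH2:5]>>CS(=O)(=O)[C@:4]1(C)[CH2:1][N:2]=[CH:7][CH2:5]1`. What sits on the reacting atoms? Start with the left-hand molecule, `[CH:7]#[N+:2][CH2-:1]`. It is a chain of three heavy atoms: C7, N2 and C1. C7 is a terminal carbon carrying one hydrogen, and the drawing gives it a triple bond to N2. N2 carries the formal plus charge. C1 is a methylene end and carries the formal minus charge. Nothing but hydrogen sits on either carbon end of this molecule.

Now the other partner, `CS(=O)(=O)[C:4](C)=[CH2:5]`. Its carbon-carbon double bond joins C4 and C5. C5 is a bare methylene end with two hydrogens. C4 is the substituted end: it bears a methyl group and a methylsulfonyl group, and no hydrogen at all. The sulfur of that group stands directly on C4, with two oxygens and a methyl group of its own.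

The step drawn here, read from left to right, is a 1,3-dipolar cycloaddition of a nitrile ylide to an alkene.

Which atoms meet? Read the labels across the arrow. C7 ends up joined to C5, so C7-C5 is a new bond. C1 ends up joined to C4, so C1-C4 is a new bond as well. That makes two bonds forming, each from one end of the three-atom chain to one end of the double bond. C5-C4 drops to a single bond. And what breaks? No bond breaks in this step as drawn.

What do you get? The product, `CS(=O)(=O)[C@:4]1(C)[CH2:1][N:2]=[CH:7][CH2:5]1`, has a five-membered ring: C4, C1, N2, C7, C5 and back to C4. Walk round it. C7 keeps its one hydrogen and has a double bond to N2. C1 and C5 are both methylene carbons of the ring. The formal charges of the left-hand molecule are gone, and the product is neutral at every atom as drawn. The methyl and methylsulfonyl groups stay on C4, which now has four different groups and is drawn as a stereocentre. So the carbon bearing the sulfur stands in the ring between C1 and C5.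

Energies are electronic, at B3LYP-D3(BJ)/def2-SVP in the gas phase, counted from the complex of the two partners; how far a bond has come means the share made of its change in Wiberg bond order between the path's two ends. The barrier comes to 3.9 kcal/mol, the reaction energy to -64.6 kcal/mol. At the saddle point C7-C5 measures 2.31 Å (bond order 0.28) and C1-C4 measures 2.66 Å (bond order 0.17). 21%: so far, on the mean, the two forming bonds have come at the saddle point; over 166 steps of the class, computed alike, the median is 23%, and the middle eight tenths run from 17% to 27%: this step lies inside that span. Of these steps the half with a reaction energy of -61.9 kcal/mol or under has its saddle points at a median of 22%, the other half at 24%: in this class the bonds have come less far at the saddle points of the more downhill steps; this step is of the more downhill half. Three classes, computed alike and ordered by their median reaction energies, each with that median and, behind it, the median of how far the bonds have come at its saddle points: this step's own class, 166 steps: -61.9 kcal/mol, 23%; 434 steps of the kind a 1,3-dipolar cycloaddition of an azide to an alkene: -21.0 kcal/mol, 35%; 58 steps of the kind a 1,5-electrocyclisation of a vinyldiazo compound to a 3H-pyrazole: -2.4 kcal/mol, 41%. Eight of ten or more of the steps of this step's class keep within 6 points of its median; allow for as much on a next step of the class; less far the more downhill that next step is. For steps of this kind the more reliable ωB97M-V/def2-TZVP puts the reaction energy about 8 kcal/mol lower than B3LYP-D3(BJ)/def2-SVP does, which would make it about -73 kcal/mol for this step. At ωB97M-V/def2-TZVP the median reaction energy for this step's class would be about -70 kcal/mol in place of -61.9 kcal/mol. At ωB97M-V/def2-TZVP the median reaction energy for the 1,5-electrocyclisation of a vinyldiazo compound to a 3H-pyrazole would be about -9 kcal/mol in place of -2.4 kcal/mol.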